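How high is the barrier to turning the phenol ring about its bond to the quinazoline? `C=CC(=O)N1CCN(c2ncnc3c2c[c:9]([Cl:6])[c:3](-[c:7]2[cH:1]ccc[c:4]2[OH:8])[cH:5]3)CC1` The bond in question is C7-C3, which joins C7 of the phenol to C3 of the benzene ring of the quinazoline. The motion is a biaryl-type turn through the plane. The quinazoline joins that benzene ring to a pyrimidine ring, and the acryloyl piperazine sits on the pyrimidine ring. The source of both energies and geometries is OrbMol v2 (a neural network potential). Next to the axis, C4 bears a hydroxy group, C1 bears a hydrogen, C9 bears a chlorine and C5 bears a hydrogen. Going through the plane brings C4 past C5 and C1 past C9.

The forecaster noted that half of the ortho positions carried something and took this passage as the easier of the two open to the molecule, for it kept the chlorine away from the hydroxyl oxygen. At the start the forecaster pictured the rings well twisted, reasoning that conjugation across the bond was too weak to resist the contacts. The twist was placed somewhat above that of a biaryl with a single ortho substituent, with the hydroxyl hydrogen leaning toward the other ring's pi cloud or toward the chlorine. For the barrier, the forecaster began with the small cost of flattening a bare biaryl and added the chlorine pressing on H1 as the main penalty. The hydroxyl oxygen pressing on H5 came next at a lesser price, softened as that oxygen was small and attracted H5 weakly. The hydroxyl could also rotate its hydrogen away during the passage. Regained conjugation in the flat form and bending of the ring bonds were counted as relief, set against any stabilising contact lost from the twisted start.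

The calculated path begins with the geometry. The twist about C7-C3 is about 65° at the outset, 2° at the top and about 70° at the finish. The torsion C4-C7-C3-C9 measures 177° at the top. The forecast of 63° for the twist at the start was about 2° too narrow. Where C4 passes C5, O8···H5 closes to 1.93 Å at the top. Where C1 passes C9, the nearest approach is H1···Cl6 at 2.21 Å. C7-C3 stands at 1.51 Å at the top, against 1.49 Å at the outset and 1.49 Å at the finish. The angle C4-C7-C3 reads 124° at the top, against 121° at the outset and 120° at the finish.

Counting starts at the starting form, with gas-phase electronic energy, except where stated. The calculation shows a barrier of 12.8 kcal/mol in electronic energy. The path started from one initial conformer. The guess for the barrier in electronic energy, 8.5 kcal/mol, proved 4.3 kcal/mol too low. The potential approximates ωB97M-V with def2-TZVPD. The same path carries a barrier of 13.9 kcal/mol in free energy at 298 K, low modes after Grimme. The end minus the start is 0.2 kcal/mol in electronic energy, too little to call one the lower. In free energy at 298 K the end lies at 0.1 kcal/mol against the start. The passage with C4 facing C9 was not computed.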